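How high is the barrier of the step `C[C@@]1(C2CC2)C[C@H:9]2[CH:1]=[CH:8][C@@H:6]1[C:4](=O)[O:7]2>>O=[C:4]=[O:7].C[C@@]1(C2CC2)C[CH:9]=[CH:1][CH:8]=[CH:6]1`, and what does its transition state look like? On seeing these structures the forecaster thought of six electrons moving in one pericyclic event, with both bridge bonds stretched at a single saddle point. The step drawn here, read from left to right, is a retro-Diels-Alder loss of carbon dioxide from the bicyclic adduct of a 2-pyrone and an alkene. The drawn bicycle has C6 and C9 as its bridgeheads. One bridge is the lactone unit, made of the carbonyl carbon C4 and the ring oxygen O7. A second bridge is the double bond between C1 and C8. The third is a methylene group and the quaternary carbon that bears the methyl and cyclopropyl groups and is bonded to C6. The carbocycle of the drawn reactant has six ring atoms, and that ring stays on as the diene `C[C@]1(C2CC2)[CH:6]=[CH:8][CH:1]=[CH:9]C1`, while the lactone bridge leaves as `O=[C:4]=[O:7]`. C6-C4 and C9-O7 must break. Read against the products, C6-C8 and C1-C9 each rise to a double bond, O7-C4 rises to a double bond and C8-C1 drops to a single bond.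

The forecaster reasoned that the two breaking bonds would be unequal. The forecaster reasoned that C6-C4 would be the stronger bond and that C9-O7 would be the polar one, with fragments that could carry charge better. The forecaster concluded that C6-C4 should stand further along than C9-O7 at the saddle point. The forecaster judged that the cyclopropyl group could donate weakly to positive character developing at C6, which should lower the barrier, but this premise is probably mistaken, since a saturated carbon separates that group from C6. It was also expected that the conjugated diene and the very stable carbon dioxide would give a strong drive, and that the gain in translational entropy should bring the free energy barrier below the enthalpic one, though that last reason is mistaken, as translational entropy is gained only after the transition state, when the fragments separate. From all this the forecaster guessed one value for the barrier and one distance for each breaking bond. The forecaster expected a central transition state, since bond breaking should be advanced and the diene should be unfinished.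

Now the calculation. The level is ωB97M-V/def2-TZVP//B3LYP-D3(BJ)/def2-SVP in the gas phase, the energies are given in free energy (harmonic, 1 atm) and a barrier is counted from the reactant at its lowest located minimum, unless something else is named. In the calculation the step has a -16.6 kcal/mol reaction energy at ωB97M-V/def2-TZVP//B3LYP-D3(BJ)/def2-SVP in the gas phase, in free energy (harmonic, 1 atm), between the separate, relaxed molecules of the two sides. For the climb to the transition state, the calculation gives a barrier of 35.3 kcal/mol at ωB97M-V/def2-TZVP//B3LYP-D3(BJ)/def2-SVP in the gas phase, in free energy (harmonic, 1 atm), above the reactant at its lowest located minimum. The blind forecast of 31.0 kcal/mol for the barrier in free energy (harmonic, 1 atm) above the reactant at its lowest located minimum at ωB97M-V/def2-TZVP//B3LYP-D3(BJ)/def2-SVP in the gas phase was 4.3 kcal/mol too low.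

The geometry comes next. The carbon-carbon bond of the bridge appears as C6-C4 at 1.53 Å at the reactant end of the path, and the optimised saddle point has C6-C4 at 1.77 Å at the transition state. The forecast of 2.25 Å for C6-C4 was 0.48 Å too long. For the carbon-oxygen bond of the bridge, the reactant has C9-O7 at 1.45 Å at the reactant end of the path, and the saddle point has C9-O7 at 2.21 Å at the transition state. The forecast of 2.05 Å for C9-O7 was 0.16 Å too short.

Bond orders are Wiberg bond orders in the IAO basis and charges are IAO charges, at B3LYP-D3(BJ)/def2-SVP. In these terms the next question is how far each bond has come. For the three bonds drawn double in the products, the saddle point has C6-C8 with a bond order of 1.26 at the transition state, C1-C9 with a bond order of 1.44 and O7-C4 with a bond order of 1.50. The ring's drawn double bond appears as C8-C1 with a bond order of 1.44. For the two breaking bonds, the bond order of C6-C4 at the transition state, 0.61, is larger than that of C9-O7, 0.26. C6-C4 has made 36% of its change in bond order at the transition state, and C9-O7 has made 71% of its change in bond order. At the transition state, C9-O7 is further along than C6-C4. The blind forecast that C6-C4 would be further along than C9-O7 does not hold. The pair shows a synchronicity of 0.67 at the transition state. The path runs in one stage. On average the two breaking bonds stand at 53% of their change in bond order at the transition state. The blind forecast that the transition state would be central holds: the transition state is central.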